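`C1CC[C:2](=[CH2:9])[C:7](=[CH2:8])C1.FC(F)C[CH:3]=[O:5]`

How high is the barrier of this step, and what becomes of that figure as the kind of energy changes? In the diene, C2 and C7 are neighbouring carbons of a six-membered ring, with the methylene end C9 on C2 and the methylene end C8 on C7. The aldehyde carbon C3 bears a hydrogen and a methylene that leads on to a difluoromethyl group, and O5 is its carbonyl oxygen. The reaction as drawn is `C1CC[C:2](=[CH2:9])[C:7](=[CH2:8])C1.FC(F)C[CH:3]=[O:5]>>FC(F)C[C@H:3]1[CH2:8][C:7]2=[C:2](CCCC2)[CH2:9][O:5]1`. C8-C3 and C9-O5 are the two new bonds, and the new ring holds C3, C8, C7, C2, C9 and O5. C3-O5, C8-C7 and C2-C9 drop to single bonds, and C7-C2 rises to a double bond. The step drawn here, read from left to right, is a hetero-Diels-Alder reaction of a diene with a heterodienophile.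

From the structures, the ring should hold the diene rigidly, so no conformational price would be paid. The forecaster thought that the difluoromethyl group would pull electron density inductively, but that it would sit too remote to act as an activator. The forecaster judged that a carbonyl partner without strong activation would react more sluggishly than an alkene, and that the barrier would sit above the all-carbon case. The forecaster reasoned that two pi bonds would be traded for two sigma bonds. It expected the loss of the strong carbon-oxygen double bond to mute the energy released, and the step should still run downhill.

Unless something else is named, an energy here is an electronic energy at ωB97M-V/def2-TZVP on geometries from B3LYP-D3(BJ)/def2-SVP in the gas phase and a barrier is counted from the separated molecules. The calculation finds a barrier of 23.9 kcal/mol at ωB97M-V/def2-TZVP//B3LYP-D3(BJ)/def2-SVP in the gas phase, in electronic energy, above the separated molecules. On the height of this saddle point, the blind forecast of 26.0 kcal/mol for the barrier in electronic energy above the separated molecules at ωB97M-V/def2-TZVP//B3LYP-D3(BJ)/def2-SVP in the gas phase proved 2.1 kcal/mol too high.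

With zero-point energy the step has a barrier of 25.9 kcal/mol at ωB97M-V/def2-TZVP//B3LYP-D3(BJ)/def2-SVP in the gas phase, in electronic energy with zero-point energy, above the separated molecules. Enthalpy gives a barrier of 25.2 kcal/mol at ωB97M-V/def2-TZVP//B3LYP-D3(BJ)/def2-SVP in the gas phase, in enthalpy, above the separated molecules. Passing to free energy, the step shows a barrier of 38.3 kcal/mol at ωB97M-V/def2-TZVP//B3LYP-D3(BJ)/def2-SVP in the gas phase, in free energy (harmonic, 1 atm), above the separated molecules. The treatment of low modes after Grimme places each vibration's entropy between that of a harmonic oscillator and that of a free rotor, the closer to the rotor the softer the vibration, and it keeps zero-point energy and enthalpy harmonic. That treatment yields a barrier of 39.3 kcal/mol at ωB97M-V/def2-TZVP//B3LYP-D3(BJ)/def2-SVP in the gas phase, in free energy (low modes after Grimme, 1 atm), above the separated molecules. A change of standard state gives a barrier of 36.4 kcal/mol at ωB97M-V/def2-TZVP//B3LYP-D3(BJ)/def2-SVP in the gas phase, in free energy (harmonic, 1 M), above the separated molecules. The same change, with the Grimme treatment, brings a barrier of 37.4 kcal/mol at ωB97M-V/def2-TZVP//B3LYP-D3(BJ)/def2-SVP in the gas phase, in free energy (low modes after Grimme, 1 M), above the separated molecules.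

Where does the step lead? The step shows a -27.7 kcal/mol reaction energy at B3LYP-D3(BJ)/def2-SVP in the gas phase, in electronic energy, between the minima at the two ends of the path. It also has a -29.4 kcal/mol reaction energy at ωB97M-V/def2-TZVP//B3LYP-D3(BJ)/def2-SVP in the gas phase, in electronic energy, between the minima at the two ends of the path. The calculation yields a -32.8 kcal/mol reaction energy at ωB97M-V/def2-TZVP//B3LYP-D3(BJ)/def2-SVP in the gas phase, in electronic energy, between the separate, relaxed molecules of the two sides. The blind forecast of -24.0 kcal/mol for the reaction energy in electronic energy between the separate, relaxed molecules of the two sides at ωB97M-V/def2-TZVP//B3LYP-D3(BJ)/def2-SVP in the gas phase proved 8.8 kcal/mol too high.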